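`N#C[C:9]([CH:1]=[CH2:6])=[CH2:2].C[C:7](C1CC1)=[S:3]`

C2-C7 and C6-S3 are the two bonds to be made in `N#C[C:9]([CH:1]=[CH2:6])=[CH2:2].C[C:7](C1CC1)=[S:3]>>C[C@@:7]1(C2CC2)[CH2:2][C:9](C#N)=[CH:1][CH2:6][S:3]1`. As drawn, from left to right, this step is a hetero-Diels-Alder reaction of a diene with a thiocarbonyl compound.

What does each molecule bring? The diene is a chain of four carbons, with double bonds C2-C9 and C1-C6 joined through the single bond C9-C1. C2 and C6 are its methylene ends, C9 bears the cyano group, and C1 bears one hydrogen. The thiocarbonyl compound has its double bond between C7 and S3, and C7 bears a methyl group and a cyclopropyl group.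

Which end of the diene meets which atom? C2, the methylene end on the cyano-bearing C9, meets C7. C6, the methylene end on C1, meets S3.

What becomes of the double bonds? C7-S3 drops to a single bond, C2-C9 drops to a single bond, and C1-C6 drops to a single bond. C9-C1 rises to a double bond.

What is new in the product? The two new bonds close a ring of six atoms with S3 in it, and C7 now bears S3, C2, the methyl group and the cyclopropyl group.

Harmonic frequencies, geometries and energies all come from B3LYP-D3(BJ)/def2-SVP, gas phase; both barriers are heights above the separated molecules; throughout this class two molecules meet at the saddle point. The energy that vibrations keep at absolute zero, the zero-point energy, differs between starting point and saddle point: that difference is added to the electronic barrier. This step shows 8.0 kcal/mol as electronic barrier and 9.4 kcal/mol with zero-point energy, hence a correction of +1.4 kcal/mol. A median correction of +1.4 kcal/mol comes from 148 counted steps of the class; the range +0.9 kcal/mol to +1.8 kcal/mol covers four of five; the step told here lies inside that range. The rule to carry over: electronic barrier plus 1.4 kcal/mol gives the barrier with zero-point energy, within 0.5 kcal/mol for at least four in five counted steps. Here: 8.0 kcal/mol plus 1.4 kcal/mol makes 9.4 kcal/mol, against 9.4 kcal/mol computed: 0.0 kcal/mol apart, inside the margin.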